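How high is the barrier of the step `[N-:2]=[N+:1]=[O:4].C/[CH:3]=[CH:5]\C=O>>C[C@H:3]1[N:2]=[N:1][O:4][C@H:5]1C=O` at each level of theory, on one set of geometries?

At the saddle point the bonds change in a ring of five atoms: O4, N1, N2, C3 and C5. Nitrous oxide brings the chain O4, N1, N2, and the alkene brings C3 and C5. C3 carries the methyl group and C5 the carbonyl group, which is s-cis at the saddle point, with its oxygen on the same side of its bond to C5 as the double bond C5-C3. Two bonds form, O4-C5 and N2-C3, while C5-C3 drops to a single bond and O4-N1 drops to a single bond. The step drawn here, read from left to right, is a 1,3-dipolar cycloaddition of nitrous oxide to an alkene.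

The saddle point and the minima on both sides were optimised at B3LYP-D3(BJ)/def2-SVP. Every other level below is a single point on those geometries. What barrier does each level give? And how far does each value lie from the value at the level of the geometry?

Energies are given in electronic energy at B3LYP-D3(BJ)/def2-SVP in the gas phase and a barrier is counted from the separated molecules, unless something else is named. The level of the geometry itself gives a 25.6 kcal/mol barrier at B3LYP-D3(BJ)/def2-SVP in the gas phase, in electronic energy, above the separated molecules. The opening single point brings a 28.1 kcal/mol barrier at B3LYP/6-31G(d)//B3LYP-D3(BJ)/def2-SVP in the gas phase, in electronic energy, above the separated molecules. On the same basis set, the next level yields a 23.3 kcal/mol barrier at B3LYP-D3(BJ)/6-31G(d)//B3LYP-D3(BJ)/def2-SVP in the gas phase, in electronic energy, above the separated molecules. Back on the basis set of the geometry, the calculation arrives at a 25.6 kcal/mol barrier at PBE0-D3(BJ)/def2-SVP//B3LYP-D3(BJ)/def2-SVP in the gas phase, in electronic energy, above the separated molecules. That basis set serves once more for a 29.8 kcal/mol barrier at ωB97X-D/def2-SVP//B3LYP-D3(BJ)/def2-SVP in the gas phase, in electronic energy, above the separated molecules. The closing single point, on a basis set of its own, has a 30.4 kcal/mol barrier at ωB97M-V/def2-TZVP//B3LYP-D3(BJ)/def2-SVP in the gas phase, in electronic energy, above the separated molecules.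

Now the reaction energies, in the same order of levels. The level of the geometry gives a reaction energy of -2.5 kcal/mol at B3LYP-D3(BJ)/def2-SVP in the gas phase, in electronic energy, between the separate, relaxed molecules of the two sides. The opening single point brings a reaction energy of -3.1 kcal/mol at B3LYP/6-31G(d)//B3LYP-D3(BJ)/def2-SVP in the gas phase, in electronic energy, between the separate, relaxed molecules of the two sides. Next stands a reaction energy of -7.4 kcal/mol at B3LYP-D3(BJ)/6-31G(d)//B3LYP-D3(BJ)/def2-SVP in the gas phase, in electronic energy, between the separate, relaxed molecules of the two sides. The calculation then arrives at a reaction energy of -7.2 kcal/mol at PBE0-D3(BJ)/def2-SVP//B3LYP-D3(BJ)/def2-SVP in the gas phase, in electronic energy, between the separate, relaxed molecules of the two sides. After that comes a reaction energy of -7.0 kcal/mol at ωB97X-D/def2-SVP//B3LYP-D3(BJ)/def2-SVP in the gas phase, in electronic energy, between the separate, relaxed molecules of the two sides. The closing single point has a reaction energy of -9.6 kcal/mol at ωB97M-V/def2-TZVP//B3LYP-D3(BJ)/def2-SVP in the gas phase, in electronic energy, between the separate, relaxed molecules of the two sides.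

What remains is the shift of each barrier against the level of the geometry. For the opening single point, with B3LYP-D3(BJ)/def2-SVP as the reference, B3LYP/6-31G(d)//B3LYP-D3(BJ)/def2-SVP gives a barrier, counted from the separated molecules, that is 2.5 kcal/mol higher, in electronic energy in the gas phase. For the next one, with B3LYP-D3(BJ)/def2-SVP as the reference, B3LYP-D3(BJ)/6-31G(d)//B3LYP-D3(BJ)/def2-SVP gives a barrier, counted from the separated molecules, that is 2.3 kcal/mol lower, in electronic energy in the gas phase. Back on the basis set of the geometry, from B3LYP-D3(BJ)/def2-SVP to PBE0-D3(BJ)/def2-SVP//B3LYP-D3(BJ)/def2-SVP the barrier, counted from the separated molecules, moves by 0.0 kcal/mol: the two values count as about the same; both barriers are in electronic energy in the gas phase. The next shift is this one: with B3LYP-D3(BJ)/def2-SVP as the reference, ωB97X-D/def2-SVP//B3LYP-D3(BJ)/def2-SVP gives a barrier, counted from the separated molecules, that is 4.2 kcal/mol higher, in electronic energy in the gas phase. Finally, with B3LYP-D3(BJ)/def2-SVP as the reference, ωB97M-V/def2-TZVP//B3LYP-D3(BJ)/def2-SVP gives a barrier, counted from the separated molecules, that is 4.8 kcal/mol higher, in electronic energy in the gas phase.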